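`C[C:4]1=[C:8](c2ncco2)[O:9][C:7](=[O:3])[C:10]1=[O:6]`

O9-C7 and C7-C10: those are the two bonds that have to break in this reaction, and you can read them straight off the drawing, `C[C:4]1=[C:8](c2ncco2)[O:9][C:7](=[O:3])[C:10]1=[O:6]>>C[C:4]([C:8](c1ncco1)=[O:9])=[C:10]=[O:6].[C-:7]#[O+:3]`. As drawn, from left to right, this step is a loss of carbon monoxide from a furan-2,3-dione to an alpha-oxoketene.

What do you have on the left? You have a five-membered ring made up of C4, C8, O9, C7 and C10. Walk round it with me. C4 bears a methyl group and stands in a double bond to C8. C8 bears the oxazole ring, joined through the carbon that lies between that ring's nitrogen and oxygen, and C8 is also bonded to the ring oxygen O9. O9 is bonded to C7, which carries O3 as a carbonyl group. C7 is bonded to C10, which carries O6 as a second carbonyl group and closes the ring by its bond to C4. So the two carbonyl carbons, C7 and C10, are direct neighbours.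

And what has to be made? No pair of atoms gets a bond it lacked on the left; every other change is one of bond order between atoms already joined. Cut O9-C7 and C7-C10, and C7 leaves with O3 alone: C7-O3 rises to a triple bond in the free carbon monoxide. What becomes of the remaining atoms? The ring is gone, and you now have an open chain. O9-C8 rises to a double bond, so C8 is a ketone carbon bearing O9 and the oxazole ring. C4-C8 drops to a single bond. C10-C4 rises to a double bond, so C4 now bears the methyl group, C8 and C10, and C10 stands between C4 and O6 as the ketene carbon.

Both barriers are electronic energies in the gas phase, counted from the reactant at its lowest located minimum, on geometries from B3LYP-D3(BJ)/def2-SVP. At B3LYP-D3(BJ)/def2-SVP this step's barrier is 33.1 kcal/mol, at ωB97M-V/def2-TZVP 31.8 kcal/mol: a move by -1.3 kcal/mol. In its class, 219 steps computed alike, the same change comes to -0.5 kcal/mol in the median and to between -2.4 kcal/mol and +0.3 kcal/mol in eight of ten: this step lies inside that span. A small median move, -0.5 kcal/mol: on a next step of this class computed alike allow for 1.9 kcal/mol around the barrier at B3LYP-D3(BJ)/def2-SVP with the median added: so near the sum came to the barrier at ωB97M-V/def2-TZVP in eight of ten or more of these steps. Held against this step: the sum, 32.6 kcal/mol, lies 0.8 kcal/mol from the barrier at ωB97M-V/def2-TZVP, 31.8 kcal/mol: inside the allowance.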